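Notes on one reaction pair, structures first. As drawn for the dimethylcarbamoyl member: `F[C:6]([CH:2]=[CH2:3])=[CH2:1].CN(C)C(=O)C[CH:5]=[O:9]>>CN(C)C(=O)C[C@@H:5]1[CH2:3][CH:2]=[C:6](F)[CH2:1][O:9]1`. The diene `[CH2:3]=[CH:2][C:6](=[CH2:1])F` carries a fluorine on C6, and its open ends are C1 and C3. The aldehyde `CN(C)C(=O)C[CH:5]=[O:9]` reacts through C5 and O9, and C5 is joined to a methylene that bears the dimethylamide group. The other member uses `[O:9]=[CH:5]Cc1ccc(F)cc1`, where that same methylene bears a 4-fluorophenyl ring instead. So the changed group sits not on a reacting atom but on a neighbour of one: it stands on the methylene next to C5.

C3-C5 forms and C1-O9 forms, closing the six-membered ring of `CN(C)C(=O)C[C@@H:5]1[CH2:3][CH:2]=[C:6](F)[CH2:1][O:9]1`. C5-O9 drops to a single bond, C3-C2 and C6-C1 drop to single bonds, and C2-C6 rises to a double bond.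

The forecaster assumed that the fluorine on C6 would cancel between the members. The forecaster reasoned that the amide group would draw electron density from C5 through the methylene. That pull should lower the acceptor level of the aldehyde and should make C5 more electrophilic toward C3. The forecaster expected only a small polar influence from the 4-fluorophenyl ring across the saturated carbon. The forecaster concluded that the dimethylcarbamoyl member would have the lower barrier, and it guessed the size of the gap too.

Unless something else is named, barriers are counted from the separated molecules and given in electronic energy, in the gas phase, at ωB97M-V/def2-TZVP//B3LYP-D3(BJ)/def2-SVP. The blind forecast that the dimethylcarbamoyl member would have the lower barrier holds: the barrier in electronic energy above the separated molecules at ωB97M-V/def2-TZVP//B3LYP-D3(BJ)/def2-SVP in the gas phase for the dimethylcarbamoyl member, 26.5 kcal/mol, is lower than that for the 4-fluorophenyl member, 28.2 kcal/mol. On the size of the gap, the blind forecast of 1.5 kcal/mol for the gap by which the dimethylcarbamoyl member would lie below the other, both barriers taken in electronic energy above the separated molecules at ωB97M-V/def2-TZVP//B3LYP-D3(BJ)/def2-SVP in the gas phase, came out 0.2 kcal/mol too small, which counts as a hit. The barrier in electronic energy above the separated molecules at ωB97M-V/def2-TZVP//B3LYP-D3(BJ)/def2-SVP in the gas phase of the 4-fluorophenyl member lies 1.7 kcal/mol above that of the dimethylcarbamoyl member.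

Now each transition state, both exo, with six reacting atoms in the ring. The group stands next to C5, so C3-C5 is the bond to ask about, then C1-O9. Bond orders are Wiberg bond orders in the IAO basis, at B3LYP-D3(BJ)/def2-SVP. The two members are about the same in the C3-C5 distance, the C1-O9 distance, the mean share of their change in bond order that the two forming bonds have made and the synchronicity, all at the transition state. As for the place on the path, the transition state is central in both members.

Then the end of the step, the closed ring: the reaction energy in electronic energy between the separate, relaxed molecules of the two sides at ωB97M-V/def2-TZVP//B3LYP-D3(BJ)/def2-SVP in the gas phase for the dimethylcarbamoyl member, -26.8 kcal/mol, and that for the 4-fluorophenyl member, -26.8 kcal/mol, are about the same. One more pair for these notes: the barrier in electronic energy above the separated molecules at B3LYP-D3(BJ)/def2-SVP in the gas phase for the 4-fluorophenyl member, 21.8 kcal/mol, is higher than that for the dimethylcarbamoyl member, 19.8 kcal/mol.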